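In `NC(=O)[CH:4]=[CH2:7].Fc1c(F)c(F)c([C:3](=[O:9])[O:2][OH:6])c(F)c1F>>NC(=O)[C@H:4]1[CH2:7][O:6]1.Fc1c(F)c(F)c([C:3]([OH:9])=[O:2])c(F)c1F` three bonds have to be made, C7-O6, C4-O6 and H6-O9, and two have to be broken, O6-H6 and O6-O2. The step drawn here, read from left to right, is an epoxidation of an alkene by a peracid (the Prilezhaev reaction). The alkene is acrylamide, `[CH2:7]=[CH:4]C(N)=O`. Its carbon-carbon double bond joins C4 and C7. C4 bears one hydrogen and the carboxamide group, whose carbonyl carbon is bonded directly to C4; the amide nitrogen carries two hydrogens. C7 is the methylene end of the alkene, with two hydrogens and no other substituent. The peracid is `[O:9]=[C:3]([O:2][OH:6])c1c(F)c(F)c(F)c(F)c1F`. Its carbon C3 is bonded to the carbonyl oxygen O9, to the peroxy oxygen O2 and to a benzene ring that holds five fluorine atoms, one on each remaining ring carbon. O2 is bonded to O6, and O6 carries H6, so the chain from C3 runs through O2 and O6 to H6. O6 is the atom that passes to the alkene. C7-O6 forms and C4-O6 forms, so O6 ends up bonded to both alkene carbons, and C7-C4 drops to a single bond. The epoxide `NC(=O)[C@H:4]1[CH2:7][O:6]1` holds a three-membered ring. The carboxamide group stays on C4, which is a stereocentre as drawn, and C7 remains a methylene group. No bond of the carboxamide group changes. On the side of the peracid, O6-O2 breaks and O2-C3 rises to a double bond. H6 moves across: O6-H6 breaks, H6-O9 forms, and C3-O9 drops to a single bond. The former carbonyl oxygen O9 is thus the hydroxyl oxygen of the carboxylic acid `[O:2]=[C:3]([OH:9])c1c(F)c(F)c(F)c(F)c1F`, and the former peroxy oxygen O2 is its carbonyl oxygen. The fluorinated benzene ring stays on C3, and none of its bonds changes. All these changes belong to the same step as drawn. Of the atoms of the peracid, O6 is the one that ends up in the epoxide, and H6 stays with the acid. Counted from the complex of the two partners, the energies are electronic, at B3LYP-D3(BJ)/def2-SVP in the gas phase; how far a bond has come is measured by the share made of its change in Wiberg bond order from end to end of the path. 21.7 kcal/mol is the barrier, -55.7 kcal/mol the reaction energy. At the saddle point C7-O6 measures 1.98 Å (bond order 0.36), C4-O6 measures 2.20 Å (bond order 0.26), H6-O9 measures 1.64 Å (bond order 0.15), O6-H6 measures 1.01 Å (bond order 0.71) and O6-O2 measures 1.83 Å (bond order 0.51). The 120 steps of its class, computed alike, have a median of 28% for how far the several forming and breaking bonds have come at the saddle point, and eight of ten lie between 23% and 32%; here it is 27% on the mean: this step lies inside that span. These steps split at their median reaction energy, -52.6 kcal/mol: the more downhill half has its saddle points at a median of 27%, the other half at 29%: in this class the bonds have come less far at the saddle points of the more downhill steps; this step is of the more downhill half. Beside two other classes computed alike, from the most downhill on, each with its median reaction energy and the median of how far the bonds have come at its saddle points: this step's class, 120 steps: -52.6 kcal/mol, 28%; a [2+2] cycloaddition of a ketene with a carbonyl compound to a beta-lactone, 342 steps: -30.7 kcal/mol, 34%; a 1,3-dipolar cycloaddition of nitrous oxide to an alkene, 71 steps: +0.9 kcal/mol, 42%. In this step's class the bonds have come within 5 points of the class's median in eight of ten or more of the steps: so much to allow for on a next step of the class; less far the more downhill that next step is. At the more reliable ωB97M-V/def2-TZVP the median reaction energy for the 1,3-dipolar cycloaddition of nitrous oxide to an alkene would be about -5 kcal/mol in place of +0.9 kcal/mol, so over half of the steps counted for it are downhill, not uphill.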